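`[CH:10](=[O:6])[CH2:9][C:1]#[C:4][CH2:8][OH:2]`

Four bonds have to change hands in this step. O2-H10 forms, while C10-H10 breaks, O2-C8 breaks and C9-C10 breaks. The starting material is `O=CCC#CCO`, an aldehyde at one end and a primary alcohol at the other, with a triple bond between two methylene groups in the middle. With labels it reads `[CH:10](=[O:6])[CH2:9][C:1]#[C:4][CH2:8][OH:2]`.

Follow the atoms. H10 is the aldehyde hydrogen on C10, and it passes to the hydroxyl oxygen O2. That oxygen leaves C8 and goes off as water, `O`. C10 keeps only O6 and departs as carbon monoxide, `[C-]#[O+]`. What remains is the chain of four carbons C9, C1, C4 and C8, drawn in the product as three double bonds in a row, `[CH2:8]=[C:4]=[C:1]=[CH2:9]`. In the drawing, C8-C4 rises to a double bond, C1-C9 rises to a double bond and C10-O6 rises to a triple bond, while the triple bond C4-C1 is drawn as a double bond in the product. So one molecule falls apart into three pieces in the same step. At the saddle point the reacting atoms form a ring of seven atoms.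

The geometries of the saddle point and of the minima on both sides were optimised at B3LYP-D3(BJ)/def2-SVP. How high is the climb for a step that breaks three bonds and makes one? How much does that number move when other functionals and another basis set are put on the same set of geometries? One convention is needed for the energies: the level is B3LYP-D3(BJ)/def2-SVP in the gas phase and the energies are given in electronic energy, unless something else is named; a barrier is counted from the minimum at the reactant end of the path.

For the climb itself, the calculation gives a 63.3 kcal/mol barrier in electronic energy above the minimum at the reactant end of the path at B3LYP-D3(BJ)/def2-SVP in the gas phase. With the other levels set beside it, on the geometries optimised at B3LYP-D3(BJ)/def2-SVP, the saddle point's and those of the minima on both sides, the barrier in electronic energy above the minimum at the reactant end of the path in the gas phase comes to 65.1 kcal/mol at B3LYP/def2-SVP, 70.9 kcal/mol at M06-2X/def2-TZVP, 70.6 kcal/mol at ωB97M-V/def2-TZVP and 63.3 kcal/mol at B3LYP-D3(BJ)/def2-SVP.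

Next come the reaction energies, taken in the same order of levels. The geometry's own level gives a reaction energy of 17.1 kcal/mol in electronic energy between the minima at the two ends of the path at B3LYP-D3(BJ)/def2-SVP in the gas phase. The calculation then gives a reaction energy of 17.0 kcal/mol in electronic energy between the minima at the two ends of the path at B3LYP/def2-SVP//B3LYP-D3(BJ)/def2-SVP in the gas phase. After that comes a reaction energy of 17.7 kcal/mol in electronic energy between the minima at the two ends of the path at M06-2X/def2-TZVP//B3LYP-D3(BJ)/def2-SVP in the gas phase. The remaining level gives a reaction energy of 16.6 kcal/mol in electronic energy between the minima at the two ends of the path at ωB97M-V/def2-TZVP//B3LYP-D3(BJ)/def2-SVP in the gas phase.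

Now the shifts in the barrier against the geometry's own level. According to the calculation, going from B3LYP-D3(BJ)/def2-SVP to B3LYP/def2-SVP//B3LYP-D3(BJ)/def2-SVP, in electronic energy in the gas phase, raises the barrier, counted from the minimum at the reactant end of the path, by 1.8 kcal/mol. For the next functional, going from B3LYP-D3(BJ)/def2-SVP to M06-2X/def2-TZVP//B3LYP-D3(BJ)/def2-SVP, in electronic energy in the gas phase, raises the barrier, counted from the minimum at the reactant end of the path, by 7.6 kcal/mol. And for the remaining one, going from B3LYP-D3(BJ)/def2-SVP to ωB97M-V/def2-TZVP//B3LYP-D3(BJ)/def2-SVP, in electronic energy in the gas phase, raises the barrier, counted from the minimum at the reactant end of the path, by 7.3 kcal/mol.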